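How high is the barrier when a pyridine ring swings past the pyrazole ring it is bonded to? We turn to the board and draw both molecules. Case A is `CCC(CC)Nc1cc(C)[n:10][c:4]2n1n[c:8]([CH3:2])[c:9]2-[c:6]1[c:3]([CH3:7])cc(N(C)C)n[cH:5]1`, and case B is `Cn1n[c:16]([CH3:17])[c:11](-[c:13]2[cH:14]nc(CNC(=O)c3cc(Cl)nc(Cl)c3)c[c:15]2[CH3:18])[cH:19]1`. In each drawing, a carbon of a pyridine ring is bonded by a single bond to a carbon of a pyrazole ring, and that bond is the one we turn. The pyrazole ring is where the drawings part. In case A it is fused to a pyrimidine ring, with N10 bonded to C4, whereas in case B it stands alone and carries a methyl group on a ring nitrogen. Away from the axis, the pyridine ring of case A carries a dimethylamino group, while that of case B carries a chain running through an amide to another pyridine ring, this one bearing chlorine atoms.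

In each the step is the passage of two joined aromatic rings through one plane. These are different molecules, so a gap between them need not come from the axis or ring alone. In each case one way over the top was computed, and others may exist. All of this is for the gas phase, in electronic energy, with barriers taken from the minimum where the turn starts. The level is a learned one: OrbMol v2, a neural network potential that copies ωB97M-V/def2-TZVPD; each barrier comes from one starting conformer only.

We begin with case A and write its energies and atoms on the left of the board. 0.0 kcal/mol parts the two ends of case A, which count as level. Of the four atoms beside the axis of case A, C5 bears a hydrogen, C3 bears a methyl group, C4 belongs to a fused ring and C8 bears a methyl group. Now we walk the rings through the plane. At the top of the barrier C3 of case A faces C4 and C5 faces C8. The twist about C6-C9 of case A is about 55° in the starting form, 0° at the top of the barrier and about 55° in the final form. The torsion angle C3-C6-C9-C8 of case A is 180° at the top of the barrier. We mark the contacts on the drawing. At the top of the barrier H7···N10 of case A is down to 2.43 Å. At the top of the barrier H5···H2 of case A is down to 1.98 Å. Then we turn to the axis and its angle. C6-C9 of case A goes from 1.47 Å in the starting form to 1.50 Å at the top of the barrier and to 1.47 Å in the final form. In the starting form the angle C3-C6-C9 of case A is 123°, at the top of the barrier 129°, in the final form 123°. The board now reads a barrier of 12.4 kcal/mol for case A.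

On the right of the board, we repeat the same walk for the other drawing. Start and end of case B differ by 0.0 kcal/mol and count as level. Of the four atoms beside the axis of case B, C16 bears a methyl group, C19 bears a hydrogen, C15 bears a methyl group and C14 bears a hydrogen. At the top of the barrier C15 of case B faces C19 and C14 faces C16. In the starting form the twist of one ring against the other of case B is about 50°, at the top of the barrier 0°, in the final form about 50°. At the top of the barrier the dihedral angle C15-C13-C11-C16 of case B comes to 180°. Again we mark the contacts. H18···H19 of case B at 2.11 Å is the closest contact on its side at the top of the barrier. At the top of the barrier H14···H17 of case B is down to 2.10 Å. Again we finish with the axis and its angle. C13-C11 of case B goes from 1.47 Å in the starting form to 1.48 Å at the top of the barrier and to 1.47 Å in the final form. The angle C14-C13-C11 of case B goes from 119° in the starting form to 120° at the top of the barrier and to 119° in the final form. This column ends with a barrier of 3.6 kcal/mol for case B.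

We set the columns side by side and subtract. From case B to case A the barrier goes up by 8.8 kcal/mol.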